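In `CCS[C:6](=O)[O:2]/[C:4](C)=[CH:3]\[C:7](CC)=[O:5]>>CCS[C:6](=O)[O:5]/[C:7](CC)=[CH:3]\[C:4](C)=[O:2]`, the bond to be made is O5-C6 and the bond to be broken is O2-C6: the carbonyl carbon C6 passes from oxygen O2 to oxygen O5. The reactant is an enol thiocarbonate. C6 carries a doubly bonded oxygen and a sulfur atom with an ethyl group, and O2 links it to the enol carbon C4. C4 bears a methyl group and is double-bonded to C3, which carries one hydrogen. C3 is joined by a single bond to the ketone carbon C7, which bears an ethyl group and has O5 as its carbonyl oxygen. The chain between the two oxygens changes its drawn bonds in the same step: O5-C7 drops to a single bond, C7-C3 rises to a double bond, C3-C4 drops to a single bond and C4-O2 rises to a double bond. In the product, O5 links C6 to the new enol carbon C7, and O2 is the carbonyl oxygen of a ketone at C4.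

The numbers of 34 reactions of our own computing, each, as drawn, a 1,5-shift of an acyl group between the two oxygens of an enol ester of a 1,3-dicarbonyl compound, stand together on a card (a summary in numbers, counted over reactions of one class) of this reaction's class; without exception they start from an enol ester, carbonate, thiocarbonate or carbamate formed at the acetyl group of a 1,3-diketone or the formyl group of a 3-oxoaldehyde. At ωB97M-V/def2-TZVP//B3LYP-D3(BJ)/def2-SVP in the gas phase, all energies are electronic; a barrier counts from the minimum at the reactant end of the path. On the card the middle eight tenths of the barriers run from 13.8 kcal/mol to 17.5 kcal/mol, around a median of 14.8 kcal/mol. The card's test on itself: each member is left out in turn and given the median of the others; the mean absolute error is 1.5 kcal/mol, and 71% of the estimates lie within two kcal/mol. For this reaction the estimate, the median of the other members, is 14.8 kcal/mol. Computed, this reaction's barrier comes to 18.7 kcal/mol. Held against the range that eight in ten of the card's barriers fill, this barrier lies over its upper end. The estimate came out 3.9 kcal/mol too low, a miss larger than the card's mean error of 1.5 kcal/mol. At the saddle point, for O5-C6 eight of ten of the card's reactions have 1.71 Å to 1.79 Å, the card estimates 1.76 Å, and the calculation gives 1.70 Å; for O2-C6 eight of ten of the card's reactions have 1.70 Å to 1.80 Å, the card estimates 1.76 Å, and the calculation gives 1.64 Å.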